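Two bonds have to break in `CO[C@]1(C)C[C@H:1]2[CH:4]=[CH:7][C@@H:8]1[N:6]=[N:2]2>>CO[C@]1(C)C[CH:1]=[CH:4][CH:7]=[CH:8]1.[N:2]#[N:6]`, C1-N2 and N6-C8, and none has to form. N2 and N6 depart as one molecule of dinitrogen, and N2-N6, drawn double in the starting material, is a triple bond there. The starting material is a single molecule holding a ring of six carbons, with two of those carbons linked through a pair of doubly bonded nitrogens. N2 sits on C1 and N6 on C8, each of these two carbons carries one hydrogen, and neither nitrogen carries any group other than its carbon. One link between C1 and C8 runs through C4 and C7, which are doubly bonded to each other and carry one hydrogen each. The other link runs through two carbons: a methylene carbon on C1 and, on C8, a carbon bearing a methoxy group, a methyl group and no hydrogen. The carbon product is a cyclohexadiene: C1-C4 rises to a double bond, C8-C7 rises to a double bond, and C7-C4 drops to a single bond. C1 and C8 now each bear a hydrogen, a ring neighbour and a double bond in place of their nitrogen.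

A card (a summary in numbers, counted over reactions of one class) of this reaction's class rests on 37 reactions that we have computed ourselves; each is, as drawn, a retro-Diels-Alder loss of dinitrogen from the bridged adduct of an azine and an alkene or allene; these reactions all start from the adduct of 3-methyl-1,2,4,5-tetrazine, pyridazine or a 1,2,4-triazine, and ethene, a monosubstituted alkene, an (E)-1,2-disubstituted alkene, a 1,1-disubstituted alkene or a cyclopropene; in all they have 9 to 12 non-hydrogen atoms. At ωB97M-V/def2-TZVP//B3LYP-D3(BJ)/def2-SVP in the gas phase, all energies are electronic; a barrier counts from the minimum at the reactant end of the path. Eight of ten barriers of the card lie between 8.8 kcal/mol and 11.4 kcal/mol; the median is 10.0 kcal/mol. On its own members, one left out at a time, the card's estimate errs by 0.8 kcal/mol on the mean and stays within two kcal/mol for 92% of them. The estimate for this reaction is 10.0 kcal/mol: the median of the members beside it. Calculated, this reaction's barrier is 9.6 kcal/mol. This barrier lies inside the span in which eight of ten of the card's barriers lie. The estimate is 0.4 kcal/mol too high; this miss is smaller than the card's mean error, 0.8 kcal/mol. For the two breaking bonds the card keeps two counts: one of the shorter and one of the longer in each reaction; at the saddle point, the shorter breaking bond (N6-C8 here): between 1.79 Å and 1.82 Å in eight of ten of the card's reactions, 1.81 Å by the card's estimate, 1.81 Å in the calculation; the longer breaking bond (C1-N2 here): between 1.81 Å and 1.84 Å in eight of ten of the card's reactions, 1.83 Å by the card's estimate, 1.82 Å in the calculation.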